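Take four bonds in this drawing, class, and mark them by their labels: `C[C@@:4](Oc1ccccc1)([N@H+:1](CCN1CCNCC1)[C@H]1CC[C@H](c2ccc(Cl)c(Cl)c2)c2ccccc21)[O-:5].[O:6]=[c:9]1[nH:8]cccc1>>C1N(CC[N:1]([C@@H]2c3c(cccc3)[C@H](CC2)c2cc(Cl)c(Cl)cc2)[C@:4](Oc2ccccc2)(C)[OH:5])CCNC1.c1[n:8][c:9]([OH:6])ccc1`. O5-H8 and H1-O6 have to form, and N1-H1 and N8-H8 have to break. In kind, the step is a proton relay by way of 2-pyridone that turns a zwitterionic tetrahedral adduct into the neutral form.

What sits on the reacting atoms? N1 carries a formal positive charge, and O5 carries a formal negative one. Both hang on C4, which also bears a methyl group and a phenoxy group. Besides H1 and C4, N1 holds a two-carbon chain to a six-membered ring with two nitrogens, and a carbon of a second six-membered ring, fused to a benzene ring. In the pyridone, you see H8 on N8, and next to N8 stands C9, with its double bond to O6. So each hydrogen has a new oxygen to reach: H8 goes to O5 and H1 goes to O6. In the product, N1 and N8 carry no hydrogen.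

Now you have two questions. Where does each hydrogen stand at the saddle point, and how far has each bond changed there? Begin with the reactant, where you find N8-H8 measuring 1.05 Å at the path's reactant end and N1-H1 measuring 1.04 Å at the path's start. The saddle point has 1.16 Å for O5-H8 and 1.56 Å for H1-O6 and 1.08 Å for N1-H1 and 1.34 Å for N8-H8 at the transition state. The product side has O5-H8 at 0.99 Å at the path's end and H1-O6 measuring 1.00 Å at the product end of the path.

Lengths alone give you distances, so let us turn to bonding. Bond orders are of Wiberg's kind, taken from GFN2-xTB. For H8, the saddle point has O5-H8 with a bond order of 0.50 in the transition state, beside N8-H8 with a bond order of 0.37. For H1, you read N1-H1 with a bond order of 0.73, beside H1-O6 with a bond order of 0.15. What about the heavy atoms next to those oxygens? Here you find C4-O5 with a bond order of 1.15 and O6-C9 with a bond order of 1.39.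

How large is the barrier, then? Barriers start from the minimum on the reactant side, as gas-phase free energy (low modes after Grimme, 298 K, 1 atm), save where noted; in that minimum the molecules lie together as one complex. Both geometries and energies were taken from OrbMol v2 (a neural network potential). For this relay the computation yields a barrier of 1.1 kcal/mol. And where does the step come out? The same calculation closes it with a -1.5 kcal/mol reaction energy, from the first minimum to the last, where the products stay together as one complex. The barrier is that of one starting conformer. The potential was built to copy ωB97M-V in def2-TZVPD. To match DFT on similar steps, the energy of the saddle point was lowered by three tenths of a kcal/mol.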